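`FC(F)(F)[C:2]([O:4][C@@H:8](c1cccc(Cl)c1)[CH:1]=[CH2:9])=[NH:3]`

The bond N3-C9 has to be made and the bond O4-C8 has to be broken in `FC(F)(F)[C:2]([O:4][C@@H:8](c1cccc(Cl)c1)[CH:1]=[CH2:9])=[NH:3]>>FC(F)(F)[C:2](=[O:4])[NH:3][CH2:9]/[CH:1]=[CH:8]\c1cccc(Cl)c1`. The step drawn here, read from left to right, is a [3,3]-sigmatropic rearrangement of an allylic imidate to an amide (the Overman type). In the reactant `[CH2:9]=[CH:1][C@@H:8]([O:4][C:2](=[NH:3])C(F)(F)F)c1cccc(Cl)c1`, O4 joins C2 to C8. C2 carries the trifluoromethyl group and a double bond to N3, which bears one hydrogen. C8 carries the chlorophenyl ring, one hydrogen and C1, and C1 is doubly bonded to the methylene end C9. N3 and C9 therefore lie at the two ends of a chain of six atoms, N3, C2, O4, C8, C1 and C9, and a bond between them closes that chain into a ring. In the product `[O:4]=[C:2]([NH:3][CH2:9]/[CH:1]=[CH:8]\c1cccc(Cl)c1)C(F)(F)F`, N3 stands between C2 and C9, O4 is left on C2 alone, and C8 carries no oxygen. The drawn structures also demand this: C2-O4 rises to a double bond, N3-C2 drops to a single bond, C8-C1 rises to a double bond and C1-C9 drops to a single bond. The trifluoromethyl group and the chlorophenyl ring stay where they are, outside the ring. In the calculation, the reacting atoms form a ring of six atoms at the saddle point, in a chair shape.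

The path can now be followed from the reactant end. For the energies, the setting, unless another is named: electronic energy, B3LYP-D3(BJ)/def2-SVP, the gas phase, with a barrier measured from the minimum at the reactant end of the path. For the bonds, the charges are IAO charges and the bond orders are of Wiberg's kind, in the IAO basis. The two distances to watch are N3-C9 and O4-C8: once 3% of the stretch of the path in which the bonds change lies behind, the electronic energy at B3LYP-D3(BJ)/def2-SVP in the gas phase has come to 17.9 kcal/mol above the minimum at the reactant end of the path; N3-C9 measures 2.65 Å (bond order 0.03), O4-C8 measures 1.55 Å (0.79).

How high is the top of the path? The calculation gives a barrier that comes to 28.9 kcal/mol in electronic energy above the minimum at the reactant end of the path at B3LYP-D3(BJ)/def2-SVP in the gas phase. Beside it stands a barrier that comes to 35.8 kcal/mol in electronic energy above the minimum at the reactant end of the path at ωB97M-V/def2-TZVP//B3LYP-D3(BJ)/def2-SVP in the gas phase. Where does the transition state lie? The transition state lies at 42% of the stretch of the path in which the bonds change. Which of the two bonds has come further at that saddle point? O4-C8 is further along than N3-C9 at the transition state. How much of the bond change is done there? The two forming and breaking bonds have made 44% of their change in bond order at the transition state, on average: by that measure (under 40% early, over 60% late) it is central; where it lies on the way, in per cent of the stretch, is another measure. Do N3-C9 and O4-C8 change together or one after the other? Along the path O4-C8 changes before N3-C9. O4-C8 reaches half of its change at 32% of the stretch of the path in which the bonds change, while N3-C9 reaches half of its change at 62% of that stretch. The path has a single stage.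

Beyond the saddle point, the same two distances, N3-C9 and O4-C8, come up again: once 73% of the stretch of the path in which the bonds change lies behind, the electronic energy at B3LYP-D3(BJ)/def2-SVP in the gas phase has come to 19.4 kcal/mol above the minimum at the reactant end of the path; N3-C9 measures 1.90 Å (bond order 0.65), O4-C8 measures 2.32 Å (0.08). The point at 73% of that stretch is not the path's end: its energy stands 41.7 kcal/mol above the minimum at the product end of the path. The step has a -22.3 kcal/mol reaction energy in electronic energy between the minima at the two ends of the path at B3LYP-D3(BJ)/def2-SVP in the gas phase.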